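Which bonds have to be made and broken in `CC(=O)[N-:5]/[N+:2](C)=[N:4]/C.C[C:1](CC#N)=[CH2:3]>>CC(=O)[N:5]1[N:2](C)[N:4](C)[C@@:1](C)(CC#N)[CH2:3]1`, and what barrier does this step have?

As drawn, from left to right, this step is a 1,3-dipolar cycloaddition of an azimine to an alkene.

Two bonds have to be made: N4-C1 and N5-C3. As drawn, nothing has to be broken outright. N4-N2 drops to a single bond, and C1-C3 drops to a single bond, so both of these atom pairs stay joined.

The azimine `C/[N:4]=[N+:2](\C)[N-:5]C(C)=O` is an open chain of three nitrogen atoms, N5, N2 and N4. N5, at one end, carries the formal negative charge and the acetyl group. N2, in the centre, carries the formal positive charge and a methyl group; it is singly bonded to N5 and doubly bonded to N4. N4, at the other end, bears a methyl group.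

The alkene `[CH2:3]=[C:1](C)CC#N` has two different ends. C3 is an unsubstituted methylene end, and C1 bears a methyl group and a cyanomethyl group. The cyano group takes no part in the bond changes as drawn.

The pairing of the ends is fixed by the labels: the methyl-bearing N4 bonds to the disubstituted C1, and the acetyl-bearing N5 bonds to the methylene end C3.

The product `CC(=O)[N:5]1[CH2:3][C@:1](C)(CC#N)[N:4](C)[N:2]1C` has a new saturated five-membered ring, made of N5, N2, N4, C1 and C3, and it carries no formal charges. C1 is now a quaternary stereocentre, drawn as one configuration. The transition state of this step has the endo shape.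

Barriers from the separated molecules, in electronic energy, in the gas phase, on geometries optimised at B3LYP-D3(BJ)/def2-SVP.

The barrier of this step: 5.7 kcal/mol at B3LYP-D3(BJ)/def2-SVP; 13.6 kcal/mol at ωB97M-V/def2-TZVP; the move, +7.9 kcal/mol.

Among the 154 steps of its class computed alike the median move is +7.6 kcal/mol; between +5.4 kcal/mol and +9.5 kcal/mol lie eight of ten: this step lies inside that span.

A next step of this class computed alike: its barrier at B3LYP-D3(BJ)/def2-SVP plus the class's median, give or take 2.2 kcal/mol, is what to expect at ωB97M-V/def2-TZVP: it held in eight of ten or more of these steps.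

Tried on this step: 13.3 kcal/mol expected, 13.6 kcal/mol found at ωB97M-V/def2-TZVP: off by 0.3 kcal/mol, inside the allowance.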